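Consider the first thought of someone handed only this drawing: `C[Si](C)(C)[C:1](/[CH:3]=[N:2]/C)=[C:6](\C)[CH3:9]>>C[Si](C)(C)/[C:1](=[CH:3]/[NH:2]C)[C:6](C)=[CH2:9]`. Reading along the chain, H9 is one of the hydrogens of the methyl carbon C9, C9 is attached to C6, C6 is doubled to C1, C1 carries the trimethylsilyl group and C3, and C3 is doubled to N2. As drawn, from left to right, this step is a [1,5] sigmatropic shift of hydrogen from a methyl group, cis to the imine carbon and facing the lone pair of nitrogen, to the nitrogen of a 1-azadiene, giving a dienamine.

The forecaster reasoned that the atoms from H9 to N2 would make up a cyclic array. The open chain would have to close into that array at some cost. A strong carbon-hydrogen bond would be partly broken, with only partial compensation from the forming bond to nitrogen. The forecaster expected the silyl group on C1 to lower the barrier a little. The forecaster judged that nitrogen would be a better acceptor of hydrogen than carbon and would ease the transfer somewhat. The forecaster concluded with a single figure for the barrier. The hydrogen was expected to stand roughly midway between its two partners. The forecaster reasoned that H9-C9 would be the longer of the two distances, because bonds from nitrogen to hydrogen should be intrinsically shorter. The forecaster also reasoned that conjugation would be preserved across the step, so the two ends should lie close in energy. A near balance of that kind should make the transition state central.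

The calculation now takes over. The level is ωB97M-V/def2-TZVP//B3LYP-D3(BJ)/def2-SVP in the gas phase and the energies are given in free energy (harmonic, 1 M), unless something else is named; a barrier is counted from the minimum at the reactant end of the path. Between the two ends, the calculation finds a reaction energy of -0.3 kcal/mol in free energy (harmonic, 1 M) between the minima at the two ends of the path at ωB97M-V/def2-TZVP//B3LYP-D3(BJ)/def2-SVP in the gas phase. Next comes the climb itself, a barrier of 24.5 kcal/mol in free energy (harmonic, 1 M) above the minimum at the reactant end of the path at ωB97M-V/def2-TZVP//B3LYP-D3(BJ)/def2-SVP in the gas phase. The blind forecast of 33.0 kcal/mol for the barrier in free energy (harmonic, 1 M) above the minimum at the reactant end of the path at ωB97M-V/def2-TZVP//B3LYP-D3(BJ)/def2-SVP in the gas phase came out 8.5 kcal/mol too high. The path runs in one stage, and the optimised saddle point has a single imaginary frequency of 1769i cm-1.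

The geometry of the moving hydrogen can now be read. For the bond that breaks, the optimised structures have an H9-C9 distance of 1.10 Å at the reactant end of the path and an H9-C9 distance of 1.39 Å at the transition state. The forecast of 1.40 Å for H9-C9 came out 0.01 Å too long, which counts as a hit. For the bond that forms, the computed path has an H9-N2 distance of 1.02 Å at the product end of the path and an H9-N2 distance of 1.32 Å at the transition state. The forecast of 1.32 Å for H9-N2 came out exactly right, which counts as a hit.

The electronic description comes next. The charges are IAO charges and the bond orders are of Wiberg's kind, in the IAO basis, at B3LYP-D3(BJ)/def2-SVP. The computed chain has C9-C6 with a bond order of 1.33 at the transition state and C1-C3 with a bond order of 1.32. Beside them stand C6-C1 with a bond order of 1.41 and C3-N2 with a bond order of 1.55. The moving hydrogen itself is shared, with H9-N2 with a bond order of 0.44 and H9-C9 with a bond order of 0.45. Among the atoms of the transfer, the computed path has H9 with a charge of 0.15 e at the reactant end of the path and H9 with a charge of 0.22 e at the transition state. The receiving atom has N2 with a charge of -0.28 e at the reactant end of the path and N2 with a charge of -0.27 e at the transition state, and the atom that gives up the hydrogen has C9 with a charge of -0.39 e at the reactant end of the path and C9 with a charge of -0.47 e at the transition state.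

As to how far the transfer has come, H9-N2 has made 49% of its change in bond order, and H9-C9 has made 53% of its change in bond order. On average the two forming and breaking bonds stand at 51% of their change in bond order. The blind forecast that the transition state would be central holds: this is a central transition state.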